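Look at the two molecules as they are drawn, and start with the groups on the reacting atoms. The furan `CO[c:4]1[cH:8][cH:1][cH:2]o1` is a five-membered ring with one oxygen, and its methoxy group stands on C4, one end of the diene unit. The other end, C2, carries only a hydrogen, and so do the two inner carbons C1 and C8. The partner `C/[CH:6]=[CH:9]/C=O` has its double bond between C6 and C9. What hangs on those two atoms? C6 bears the methyl group, and C9 bears the aldehyde group.

Now read the product, `CO[C@:4]12[CH:8]=[CH:1][C@H:2](O1)[C@@H:6](C)[C@@H:9]2C=O`. Two bonds are new: C4-C9 forms and C2-C6 forms. So the carbon with the methoxy group ends up joined to the carbon with the aldehyde group, and the unsubstituted end of the furan is joined to the carbon with the methyl group. C4-C8 drops to a single bond, C1-C2 drops to a single bond, C9-C6 drops to a single bond, and C8-C1 rises to a double bond. At the saddle point the reacting atoms form a ring of six atoms, and the approach is exo, with the enal s-cis.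

The saddle point and the minima on both sides were optimised at B3LYP-D3(BJ)/def2-SVP; each of the other levels is a single point on those structures. One convention before any energy: unless something else is named, an energy here is an electronic energy at B3LYP-D3(BJ)/def2-SVP in the gas phase, and a barrier is counted from the separated molecules.

How high is the barrier at the geometry's own level, and what does each of the other levels make of it? For this step, keeping the structures of the saddle point and of the minima on both sides as B3LYP-D3(BJ)/def2-SVP gave them, the barrier in electronic energy above the separated molecules in the gas phase is 10.4 kcal/mol at B3LYP-D3(BJ)/def2-SVP, 14.5 kcal/mol at M06-2X/6-311+G(d,p), 15.5 kcal/mol at ωB97X-D/6-311+G(d,p) and 17.7 kcal/mol at ωB97X-D/def2-TZVP.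

And where does the product lie? At the level of the geometry, the calculation finds a reaction energy in electronic energy between the separate, relaxed molecules of the two sides at B3LYP-D3(BJ)/def2-SVP in the gas phase that comes to -8.9 kcal/mol. Next stands a reaction energy in electronic energy between the separate, relaxed molecules of the two sides at M06-2X/6-311+G(d,p)//B3LYP-D3(BJ)/def2-SVP in the gas phase that comes to -13.3 kcal/mol. Then you have a reaction energy in electronic energy between the separate, relaxed molecules of the two sides at ωB97X-D/6-311+G(d,p)//B3LYP-D3(BJ)/def2-SVP in the gas phase that comes to -13.2 kcal/mol. The fourth entry is a reaction energy in electronic energy between the separate, relaxed molecules of the two sides at ωB97X-D/def2-TZVP//B3LYP-D3(BJ)/def2-SVP in the gas phase that comes to -10.0 kcal/mol.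

Now set each barrier against that of the geometry's own level, in the same order. How far apart are they? Going from B3LYP-D3(BJ)/def2-SVP to M06-2X/6-311+G(d,p)//B3LYP-D3(BJ)/def2-SVP, in electronic energy in the gas phase, raises the barrier, counted from the separated molecules, by 4.2 kcal/mol. Going from B3LYP-D3(BJ)/def2-SVP to ωB97X-D/6-311+G(d,p)//B3LYP-D3(BJ)/def2-SVP, in electronic energy in the gas phase, raises the barrier, counted from the separated molecules, by 5.1 kcal/mol. Going from B3LYP-D3(BJ)/def2-SVP to ωB97X-D/def2-TZVP//B3LYP-D3(BJ)/def2-SVP, in electronic energy in the gas phase, raises the barrier, counted from the separated molecules, by 7.3 kcal/mol.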